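Five atoms make up the ring in which the bonds change, and the drawn step names them: `C[C:7](C#N)=[N+:8]=[N-:5].FC(F)(F)[N:1]=[CH2:2]>>C[C@:7]1(C#N)[N:8]=[N:5][N:1](C(F)(F)F)[CH2:2]1`. The step drawn here, read from left to right, is a 1,3-dipolar cycloaddition of a diazo compound to an imine. Read the structures with care. In `C[C:7](C#N)=[N+:8]=[N-:5]`, C7 carries a methyl group and a cyano group and is joined to the chain of N8 and N5. In `[CH2:2]=[N:1]C(F)(F)F`, N1 bears the trifluoromethyl group and C2 is a methylene end. Two bonds form, C7-C2 and N5-N1, and the product `C[C@@:7]1(C#N)[CH2:2][N:1](C(F)(F)F)[N:5]=[N:8]1` holds all five atoms in one ring. C7-N8 drops to a single bond. C2-N1 drops to a single bond.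

How high is the barrier of this step? Before any number can mean something, several things have to be settled: what kind of energy is quoted, from which point it is counted, at which level and in which medium. Unless something else is named, an energy here is an electronic energy at ωB97M-V/def2-TZVP on geometries from B3LYP-D3(BJ)/def2-SVP in the gas phase, and a barrier is counted from the separated molecules. On those terms, the calculation arrives at a barrier of 11.8 kcal/mol in electronic energy above the separated molecules at ωB97M-V/def2-TZVP//B3LYP-D3(BJ)/def2-SVP in the gas phase.

Is that the whole answer? The two partners also form a complex, and that minimum is a starting point of its own. The climb from there comes out as a barrier of 17.9 kcal/mol in electronic energy above the complex of the two partners at ωB97M-V/def2-TZVP//B3LYP-D3(BJ)/def2-SVP in the gas phase. How far apart do the two zeros lie at the level that produced the geometries? Counted from the complex of the two partners the barrier in electronic energy at B3LYP-D3(BJ)/def2-SVP in the gas phase is 7.9 kcal/mol higher than counted from the separated molecules. Keep basis-set superposition in mind: with a double-zeta basis, partners that sit close use each other's basis functions, so the complex and the saddle point both come out a few kcal/mol too low relative to the separated molecules.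

What has to be checked next is the method itself. If the structures stay untouched and only the energy evaluation changes, what becomes of the barrier? Keeping the structures of the saddle point and of the minima on both sides as B3LYP-D3(BJ)/def2-SVP gave them, the barrier in electronic energy above the separated molecules in the gas phase is 10.1 kcal/mol at B3LYP-D3(BJ)/def2-SVP, 8.4 kcal/mol at B3LYP-D3(BJ)/6-31G(d), 9.1 kcal/mol at PBE0-D3(BJ)/def2-SVP, 12.2 kcal/mol at ωB97X-D/def2-SVP and 11.8 kcal/mol at ωB97M-V/def2-TZVP. How large is each shift against the level of the geometries? Set against B3LYP-D3(BJ)/def2-SVP, B3LYP-D3(BJ)/6-31G(d)//B3LYP-D3(BJ)/def2-SVP lowers the barrier, counted from the separated molecules, by 1.7 kcal/mol, both in electronic energy in the gas phase. Next, set against B3LYP-D3(BJ)/def2-SVP, PBE0-D3(BJ)/def2-SVP//B3LYP-D3(BJ)/def2-SVP moves the barrier, counted from the separated molecules, by 1.0 kcal/mol, which counts as about the same, both in electronic energy in the gas phase. Then, set against B3LYP-D3(BJ)/def2-SVP, ωB97X-D/def2-SVP//B3LYP-D3(BJ)/def2-SVP raises the barrier, counted from the separated molecules, by 2.1 kcal/mol, both in electronic energy in the gas phase.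

One matter remains open. What changes once a continuum surrounds the reacting molecules? Two solvents were tried, each in two models. Going from the gas phase to a conductor-like polarizable continuum model of acetonitrile at B3LYP-D3(BJ)/def2-SVP, in electronic energy, moves the barrier, counted from the separated molecules, by 0.8 kcal/mol, which counts as about the same, and going from the gas phase to the SMD (solvation model based on density) continuum model of acetonitrile at B3LYP-D3(BJ)/def2-SVP, in electronic energy, moves the barrier, counted from the separated molecules, by 0.4 kcal/mol, which counts as about the same. For the second solvent, going from the gas phase to a conductor-like polarizable continuum model of toluene at B3LYP-D3(BJ)/def2-SVP, in electronic energy, moves the barrier, counted from the separated molecules, by 0.4 kcal/mol, which counts as about the same, and going from the gas phase to the SMD (solvation model based on density) continuum model of toluene at B3LYP-D3(BJ)/def2-SVP, in electronic energy, moves the barrier, counted from the separated molecules, by 0.0 kcal/mol, which counts as about the same.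

One question is left: where does the step lead? The path carries a -13.2 kcal/mol reaction energy in electronic energy between the minima at the two ends of the path at B3LYP-D3(BJ)/def2-SVP in the gas phase. The step shows a -19.4 kcal/mol reaction energy in electronic energy between the minima at the two ends of the path at ωB97M-V/def2-TZVP//B3LYP-D3(BJ)/def2-SVP in the gas phase.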